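I start from the bonds in `C1CC([CH2:6]/[CH:1]=[CH:5]\[CH:7]=[CH:3]/[CH:10]=[CH2:8])C1>>C1CC(/[CH:6]=[CH:1]/[CH:5]=[CH:7]\[CH:3]=[CH:10]/[CH3:8])C1`: H6-C6 has to break and H6-C8 has to form. The chain runs C6, C1, C5, C7, C3, C10, C8, and H6 travels from one end of it to the other. C6-C1 rises to a double bond. C5-C7 rises to a double bond. C3-C10 rises to a double bond. C1-C5 drops to a single bond. C7-C3 drops to a single bond. C10-C8 drops to a single bond. That is the whole step, and that is the cyclobutyl member.

Now I change one thing. The second member is `[CH2:8]=[CH:10]/[CH:3]=[CH:7]\[CH:5]=[CH:1]/[CH2:6]c1ccc(C(F)(F)F)cc1`. The cyclobutyl group on C6 gives way to a 4-(trifluoromethyl)phenyl group, and the chain stays as it was. The new group sits on C6. C6 is an atom that loses a bond, and the change stands directly on that reacting atom.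

My questions are plain. What does this swap do to the barrier? How far has H6 moved between its two carbons at the transition state? Where does each step end?

I take the barrier now, and I fix the terms for it: unless something else is named, an energy here is an electronic energy at ωB97M-V/def2-TZVP on geometries from B3LYP-D3(BJ)/def2-SVP in the gas phase, and a barrier is counted from the reactant at its lowest located minimum. Going from the cyclobutyl member to the 4-(trifluoromethyl)phenyl member lowers the barrier in electronic energy above the reactant at its lowest located minimum at ωB97M-V/def2-TZVP//B3LYP-D3(BJ)/def2-SVP in the gas phase by 1.9 kcal/mol, from 26.9 kcal/mol to 25.0 kcal/mol.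

Next I look at the two transition states, and I fix the terms for them too: by bond order is meant the Wiberg bond order in the IAO basis, by charge the IAO charge, at B3LYP-D3(BJ)/def2-SVP. The group stands on C6. The bond to ask about is H6-C6, with H6-C8 beside it. How far has each come in the cyclobutyl member? At the transition state of the cyclobutyl member, H6-C6 and H6-C8 are about equally far along. I turn to the other member: H6-C6 and H6-C8 are about equally far along at the transition state of the 4-(trifluoromethyl)phenyl member. Where on the path do the saddle points sit? The transition state is central in both members. I set the two saddle points side by side: the two members are about the same in the mean share of their change in bond order that the two forming and breaking bonds have made, the charge on H6, the charge on C6, the charge on C8 and the synchronicity, all at the transition state.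

That leaves the end of the step. The reaction energy in electronic energy between the separate, relaxed molecules of the two sides at ωB97M-V/def2-TZVP//B3LYP-D3(BJ)/def2-SVP in the gas phase for the cyclobutyl member, -2.7 kcal/mol, is higher than that for the 4-(trifluoromethyl)phenyl member, -4.6 kcal/mol.

I take one more look at the two barriers. The barrier in electronic energy above the reactant at its lowest located minimum at B3LYP-D3(BJ)/def2-SVP in the gas phase for the cyclobutyl member, 20.7 kcal/mol, is higher than that for the 4-(trifluoromethyl)phenyl member, 18.1 kcal/mol.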